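Bonds to make and break in `CCC[S:6][O:8][CH2:5][C:7]#[CH:3]>>CCC[S@:6]([CH:3]=[C:7]=[CH2:5])=[O:8]`: C3-S6 forms and C5-O8 breaks. The reactant is an open chain with no ring in it. S6 carries a propyl group and is singly bonded to O8. O8 is bonded to C5, a methylene carbon. C5 is joined to C7, and C7 is triply bonded to C3, the terminal alkyne carbon, which bears one hydrogen. Along the chain, S6 and C3 are four bonds apart, and C3 carries no heteroatom in the reactant. At the transition state, the reacting atoms S6, O8, C5, C7 and C3 form a ring of five atoms. New in the product is an allene running from C3 through C7 to C5, with a methylene end at C5: C7-C5 rises to a double bond, and C3-C7 goes from triple to double. O8-S6 rises to a double bond, and S6 now bears C3 as well.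

38 reactions that we have computed ourselves make up a card (the numbers of one class's reactions, counted together) of this reaction's class: each is, as drawn, a [2,3]-sigmatropic rearrangement of a propargylic sulfenate to an allenyl sulfoxide; all of them start from a prop-2-ynyl sulfenate whose sulfur stands on a CH2 group. A barrier counts from the minimum at the reactant end of the path; all energies are electronic, at ωB97M-V/def2-TZVP//B3LYP-D3(BJ)/def2-SVP in the gas phase. The card's barriers: median 23.1 kcal/mol; eight in ten from 22.3 kcal/mol to 24.0 kcal/mol. Estimating each member by the median of all the others gives a mean absolute error of 0.5 kcal/mol, and 100% of the members come out within two kcal/mol. The estimate for this reaction is 23.2 kcal/mol: the median of the members beside it. The calculation on this reaction itself puts the barrier at 22.5 kcal/mol. That lies inside the span of the card's middle eight tenths. The estimate stands 0.7 kcal/mol too high, which is larger than the 0.5 kcal/mol that the card errs by on the mean. At the saddle point, C3-S6 measures 2.27 Å to 2.37 Å in eight of ten of the card's reactions, 2.32 Å by the card's estimate and 2.28 Å in the calculation; C5-O8 measures 1.83 Å to 1.94 Å in eight of ten of the card's reactions, 1.87 Å by the card's estimate and 1.87 Å in the calculation.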